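Which bonds change in `C/[N+:4]([CH2-:3])=[CH:7]/C#N.N#CC[CH:8]=[CH2:5]>>C[N:4]1[CH2:3][C@@H:8](CC#N)[CH2:5][C@H:7]1C#N`, and what barrier do two kinds of calculation give for that step?

Two bonds have to be made, C7-C5 and C3-C8, and no bond breaks outright. C5-C8 drops to a single bond, and so does N4-C7. The step drawn here, read from left to right, is a 1,3-dipolar cycloaddition of an azomethine ylide to an alkene.

Take the two molecules one at a time. The ylide is the three-atom partner, with C3, N4 and C7 joined in a chain. C3 is a methylene carbon and bears the formal negative charge. N4 bears the formal positive charge and a methyl group, and it is joined to C3 by a single bond and to C7 by a double bond. C7 carries one hydrogen and a cyano group. The two formal charges cancel, so the ylide is neutral overall.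

The alkene has its double bond between C5 and C8. C5 is the terminal methylene end, with two hydrogens. C8 carries one hydrogen and a cyanomethyl group, which is a methylene joined to a cyano group.

The pairing runs end to end: C5, the methylene end of the alkene, meets C7, the ylide carbon with the cyano group, and C8, the substituted alkene carbon, meets the methylene carbon C3. The saddle point of this step has the exo shape.

The product is a neutral five-membered ring made of N4, C3, C8, C5 and C7. N4 keeps its methyl group and carries no formal charge. C7 bears the cyano group, C8 bears the cyanomethyl group, and each of these two carbons is now a stereocentre with a defined configuration as drawn.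

Counted from the complex of the two partners: electronic energies, gas phase, geometries from B3LYP-D3(BJ)/def2-SVP throughout. The barriers here count from the complex to which the two molecules first bind: at B3LYP-D3(BJ)/def2-SVP it lies 8.2 kcal/mol below them, and from them the barrier would read -1.9 kcal/mol, a negative number. Keep basis-set superposition in mind: with a double-zeta basis, partners that sit close use each other's basis functions, so the complex and the saddle point both come out a few kcal/mol too low relative to the separated molecules. The barrier of this step: 6.3 kcal/mol at B3LYP-D3(BJ)/def2-SVP; 8.0 kcal/mol at B3LYP-D3(BJ)/def2-TZVP; the move, +1.7 kcal/mol. Its class, 308 steps computed alike, has a median of +1.4 kcal/mol for that change, with eight of ten from +0.8 kcal/mol to +1.9 kcal/mol: this step lies inside that span. The barrier at B3LYP-D3(BJ)/def2-SVP with the class's median added came within 0.6 kcal/mol of the barrier at B3LYP-D3(BJ)/def2-TZVP in eight of ten or more of these steps: allow for as much on a next step of the class. On this step itself 6.3 kcal/mol with the median added gives 7.7 kcal/mol, 0.3 kcal/mol from the 8.0 kcal/mol at B3LYP-D3(BJ)/def2-TZVP: within that allowance; without the median added the miss is 1.7 kcal/mol; this step is one of the 308 steps counted.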